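Notes to self on the hydrogen shift in `CCC[C@@H]1C=CC=CC1`, going to `CCCC1=CC=CCC1`. Labelled version, to keep the atoms straight: `CCC[C@H:8]1C[CH:7]=[CH:3][CH:9]=[CH:2]1>>CCC[C:8]1=[CH:2][CH:9]=[CH:3][CH2:7]C1`.

The forecaster's first thought was that this should be a hydrogen shift across the diene, run through one cyclic transition state. The forecaster pictured H8 shared between its old carbon and its new one while the five carbons from one to the other, ends included, spread their double-bond character out. That picture is the root of every guess it made, so I retell it before any computed number.

What the drawing itself says. The ring has six atoms. C8 carries the propyl group and H8. Going round from C8 come C2, C9, C3 and C7, and one unlabelled methylene carbon closes the ring between C7 and C8. H8-C8 breaks. H8-C7 forms. C8-C2 rises to a double bond and so does C9-C3. C2-C9 drops to a single bond and so does C3-C7. The diene slides one position round the ring, and C8 goes from saturated carbon to substituted alkene carbon.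

On the barrier, the forecaster reasoned that the ring already keeps the diene in the shape that the shift needs, so that no cost for reaching that shape would have to be paid. It also thought, mistakenly, that the ring would keep the two end carbons further apart than an open chain could bring them; in fact both are bonded to the same methylene carbon, which holds them close together. Getting H8 across that supposedly wider gap was expected to be costly. From these two thoughts it settled on its barrier value.

On the partial bonds, the forecaster argued that the propyl group on C8 should make the product the more stable side, since the new double bond would end on the substituted carbon. The forecaster inferred that this should pull the transition state a little toward the reactant. It therefore guessed the bond to C8 to be a bit shorter than the bond to C7. The difference was expected to be small, because in the forecaster's view a migrating hydrogen would always be shared almost evenly, which is mistaken as a general rule, since the sharing can be uneven in a strongly downhill or uphill shift. For the position of the transition state its guess was central.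

Now the calculation, item by item, geometry before energy. In the reactant H8 starts out as an ordinary bond to carbon, with H8-C8 measuring 1.11 Å at the reactant end of the path. The optimised saddle point has H8-C8 measuring 1.52 Å at the transition state. For this breaking bond, the forecast of 1.44 Å for H8-C8 is 0.08 Å shorter than the calculated value and counts as a hit. The other side of the bridge is the new bond, and there the same structure shows H8-C7 measuring 1.53 Å. The forecast of 1.48 Å for H8-C7 is 0.05 Å shorter than the calculated value and counts as a hit. The vibrational check on that structure returns a single imaginary frequency of 1464i cm-1, and of the stretching of the two forming and breaking bonds in the imaginary mode, H8-C7 makes up 50%.

How far have the bonds come at that point? A convention is needed here: by bond order is meant the Wiberg bond order in the IAO basis, by charge the IAO charge, at B3LYP-D3(BJ)/def2-SVP. The two bonds to the hydrogen appear as H8-C8 with a bond order of 0.43 at the transition state and H8-C7 with a bond order of 0.43. In the carbon chain I note C8-C2 with a bond order of 1.36, C2-C9 with a bond order of 1.46 and C9-C3 with a bond order of 1.44, and the remaining link is C3-C7 with a bond order of 1.40. As progress, on average the two forming and breaking bonds stand at 49% of their change in bond order. Regarding the position along the path, the blind forecast that the transition state would be central holds: this is a central transition state.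

Charges, to see what kind of hydrogen travels. The migrating atom carries 0.12 e on H8 at the reactant end of the path and 0.10 e on H8 at the transition state.

Energies come at the end. The convention for them: what follows is electronic energy at ωB97M-V/def2-TZVP on geometries from B3LYP-D3(BJ)/def2-SVP in the gas phase wherever nothing else is named, with each barrier counted from the reactant at its lowest located minimum. Between the two sides the calculation finds a reaction energy in electronic energy between the separate, relaxed molecules of the two sides at ωB97M-V/def2-TZVP//B3LYP-D3(BJ)/def2-SVP in the gas phase that comes to -2.9 kcal/mol. How high is the climb to the saddle point? It comes out as a 42.2 kcal/mol barrier in electronic energy above the reactant at its lowest located minimum at ωB97M-V/def2-TZVP//B3LYP-D3(BJ)/def2-SVP in the gas phase. Set beside that number, the blind forecast of 38.0 kcal/mol for the barrier in electronic energy above the reactant at its lowest located minimum at ωB97M-V/def2-TZVP//B3LYP-D3(BJ)/def2-SVP in the gas phase lies 4.2 kcal/mol under the calculated value.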